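Reading the drawing first, `[CH3:5][OH:8].CC(C)C[N:6]=[CH2:1]>>[CH2:5]=[O:8].CC(C)C[NH:6][CH3:1]`: C5 bears three hydrogens and O8, C1 bears two hydrogens and is double-bonded to N6, and N6 carries an isobutyl group, a methylene linking it to a branch point with two methyl groups.

The step drawn here, read from left to right, is an uncatalysed transfer of two hydrogens from an alcohol to an imine.

Left side: `[CH3:5][OH:8]` is methanol, with H5 one of the three hydrogens on C5 and H8 on O8; `[CH2:1]=[N:6]CC(C)C` is the imine, its C1 a bare methylene end. Right side: `[CH2:5]=[O:8]` is formaldehyde, with two hydrogens on C5, and `[CH3:1][NH:6]CC(C)C` is the amine, where C1 is a methyl group that includes H5 and N6 holds that methyl group, the isobutyl group and the former H8. New on the product side are H5-C1 and H8-N6. Gone are H5-C5 and O8-H8. C5-O8 rises to a double bond. C1-N6 drops to a single bond.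

A reaction energy is the difference between the separate, relaxed molecules of the two sides; one set of geometries, optimised at B3LYP-D3(BJ)/def2-SVP, serves both levels; electronic energies in the gas phase are used throughout. From B3LYP-D3(BJ)/def2-SVP to ωB97M-V/def2-TZVP this step's reaction energy goes from -4.4 kcal/mol to -2.2 kcal/mol: a shift of +2.2 kcal/mol. Over 168 counted steps of this class, the same change of level shifts the reaction energy by +1.7 kcal/mol in the median, by +0.2 kcal/mol to +2.8 kcal/mol in eight of ten; this step is among those counted and lies inside that span. On a further step of the class, add 1.7 kcal/mol to the value at B3LYP-D3(BJ)/def2-SVP, and the result estimates that step's reaction energy at ωB97M-V/def2-TZVP, usually to within 1.5 kcal/mol (how far that span reaches from its median); the margin tells how well the one level can stand in for the other in this class, not how accurate either is. Applied to this step, the rule turns -4.4 kcal/mol into -2.7 kcal/mol (plus 1.7 kcal/mol), where ωB97M-V/def2-TZVP gives -2.2 kcal/mol, 0.5 kcal/mol away, inside the margin.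

How often such an estimate holds was counted on some computed cases of the class; for further cases it may hold less often.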